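`CC[CH:9]=[C:6]=O.FC(F)(F)C=[C:7]=[O:5]`

The bonds you have to make are C9-C7 and C6-O5, and you can read both off the reaction as drawn: `CC[CH:9]=[C:6]=O.FC(F)(F)C=[C:7]=[O:5]>>CC[C@H:9]1[C:6](=O)[O:5]/[C:7]1=C/C(F)(F)F`. The step drawn here, read from left to right, is a [2+2] cycloaddition of two ketenes to a 4-alkylidene beta-lactone (the diketene type). What are the two molecules? On the left stands a ketene with an ethyl group and one hydrogen on C9; C9 is doubly bonded to C6, and C6 is doubly bonded to an oxygen that carries no label. Beside it stands a ketene whose unlabelled end carbon bears a trifluoromethyl group and one hydrogen; that carbon is doubly bonded to C7, and C7 is doubly bonded to O5. And what has to be broken? Read the two sides against each other and you find that no bond is lost outright. Two double bonds give way instead: C9-C6 drops to a single bond, and C7-O5 drops to a single bond. The new bond C9-C7 joins the carbon with the ethyl group to the central carbon of the trifluoromethyl ketene. The new bond C6-O5 joins the central carbon of the ethyl ketene to the oxygen of its partner. What does the product hold that is new? A four-membered ring of three carbons and one oxygen. On that ring, C9 now bears the ethyl group and one hydrogen and is a stereocentre as drawn; C6 bears its carbonyl oxygen and O5; C7 bears O5 and a double bond to the carbon with the trifluoromethyl group, outside the ring. Counted from the separated molecules: electronic energies, gas phase, geometries from B3LYP-D3(BJ)/def2-SVP throughout. +2.7 kcal/mol: by so much this step's barrier moves from B3LYP-D3(BJ)/def2-SVP, 9.5 kcal/mol, to B3LYP-D3(BJ)/def2-TZVP, 12.2 kcal/mol. Over 266 steps of the class, computed alike, that change has a median of +2.5 kcal/mol; its middle eight tenths run from +1.2 kcal/mol to +3.4 kcal/mol: this step lies inside that span. In eight of ten or more of these steps the class's median, added to the barrier at B3LYP-D3(BJ)/def2-SVP, gave the barrier at B3LYP-D3(BJ)/def2-TZVP to within 1.3 kcal/mol: on a next step of the class computed alike allow for that much. Held against this step: the sum, 12.0 kcal/mol, lies 0.2 kcal/mol from the barrier at B3LYP-D3(BJ)/def2-TZVP, 12.2 kcal/mol: inside the allowance.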